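`C#C/[CH:5]=[CH:8]\[C:4](C)(C)[CH2:1][CH3:7]`

Make C5-H7, break C7-H7 and C4-C1: those are the bonds you have to handle in `C#C/[CH:5]=[CH:8]\[C:4](C)(C)[CH2:1][CH3:7]>>C#C[CH2:5][CH:8]=[C:4](C)C.[CH2:7]=[CH2:1]`. A carbon-hydrogen bond forms, a carbon-carbon bond breaks, a carbon-hydrogen bond breaks, two carbon-carbon single bonds become double bonds and a carbon-carbon double bond becomes a single bond: this pattern the step shares with the other members of its class, steps that start from one molecule, all from two public data sets, all recomputed alike. The sorting looks at the changing bonds and at which of them share an atom, at nothing beyond in the molecule; the members hold up to 10 non-hydrogen atoms. What do you have in front of you? The reactant is a single open-chain hydrocarbon with an alkyne end and a double bond between C5 and C8. Which groups sit on the reacting atoms? C5 bears one hydrogen and the ethynyl group, and C8 bears one hydrogen; the ethynyl group and C4 stand cis on that double bond as drawn. C4 is a quaternary carbon: it carries two methyl groups, C8 and C1. C1 is a methylene carbon joined to C7, and C7 is the methyl end of the ethyl group, with H7 as one of its three hydrogens. Where does H7 go? It leaves C7 and lands on C5, and C4-C1 breaks in the same step. C1-C7 rises to a double bond, C4-C8 rises to a double bond, and C8-C5 drops to a single bond. At the saddle point the reacting atoms C5, C8, C4, C1, C7 and H7 form a ring of six atoms. And what comes out? Two molecules: ethene, made of C1 and C7, and a second hydrocarbon in which C5 is a methylene carbon between the ethynyl group and C8, and the new double bond on C4 ends in two methyl groups. Electronic energies in the gas phase, barriers from the minimum at the reactant end of the path; both levels on geometries from B3LYP-D3(BJ)/def2-SVP. Between B3LYP/def2-SVP and B3LYP-D3(BJ)/def2-SVP this step's barrier moves by -1.1 kcal/mol: from 56.3 kcal/mol to 55.2 kcal/mol. Eight of ten of the 50 steps of its class computed alike show a move between -1.5 kcal/mol and -0.2 kcal/mol, with a median of -1.0 kcal/mol: this step lies inside that span. For a next step of this class computed alike, add the class's median to its barrier at B3LYP/def2-SVP and allow 0.8 kcal/mol either way for the barrier at B3LYP-D3(BJ)/def2-SVP: eight of ten or more of the counted steps lay inside. Taken as it is, this step's barrier at B3LYP/def2-SVP misses the one at B3LYP-D3(BJ)/def2-SVP by 1.1 kcal/mol; with the median added the sum reads 55.3 kcal/mol and misses by 0.1 kcal/mol: within the allowance. This step belongs to the 50 steps counted.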